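`Fc1ccccc1/[N:2]=[CH:6]/[O:1][c:7]1ccccc1>>Fc1ccccc1[N:2]([CH:6]=[O:1])[c:7]1ccccc1`

`FC(F)(F)/[N:2]=[CH:6]/[O:1][c:7]1ccccc1>>FC(F)(F)[N:2]([CH:6]=[O:1])[c:7]1ccccc1`

Read from left to right, both reactions drawn here are of one class: each is a Chapman rearrangement.

The single change between the two structures is the group on N2: the 2-fluorophenyl member carries a 2-fluorophenyl ring at that atom, and the trifluoromethyl member carries a trifluoromethyl group. The remaining atoms of the two reactants are identical. Each reactant is a phenyl formimidate: C6 bears one hydrogen, is double-bonded to N2 and single-bonded to O1, and O1 is bonded to C7, a carbon of an unsubstituted phenyl ring. In both reactions the bond C7-N2 forms and the bond C7-O1 breaks, so the phenyl ring passes from O1 to N2. In the same step O1-C6 rises to a double bond and C6-N2 drops to a single bond. The changed group is attached directly to N2, the atom that receives the new bond, and it stays attached there from reactant to product. In the 2-fluorophenyl member the fluorine stands on the ring carbon adjacent to the carbon bonded to N2; in the trifluoromethyl member the three fluorines stand on the carbon bonded to N2. Each product is a formamide: N2 carries three single bonds, to C6, to C7 and to the changed group, and C6 carries O1 as its carbonyl oxygen and one hydrogen. The product of the 2-fluorophenyl member has two different aryl rings on N2, that of the trifluoromethyl member a phenyl ring and a trifluoromethyl group.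

Each structure is the one optimised at B3LYP-D3(BJ)/def2-SVP, whatever the level of its energy; the two barriers have one kind of zero: the reactant at its lowest located minimum; a gap is called only where it is larger than 1.0 kcal/mol; every barrier below is an electronic energy in the gas phase. At B3LYP-D3(BJ)/def2-SVP one finds a barrier of 43.1 kcal/mol for the 2-fluorophenyl member and of 48.6 kcal/mol for the trifluoromethyl member; the gap is 5.5 kcal/mol, and the lower barrier is the 2-fluorophenyl member's. At ωB97M-V/def2-TZVP the barrier is 44.5 kcal/mol for the 2-fluorophenyl member and 50.0 kcal/mol for the trifluoromethyl member; the 2-fluorophenyl member's is the lower by 5.5 kcal/mol. From B3LYP-D3(BJ)/def2-SVP to ωB97M-V/def2-TZVP the 2-fluorophenyl member's barrier moves by +1.4 kcal/mol and the trifluoromethyl member's by +1.4 kcal/mol: taken as the trifluoromethyl member's barrier less the 2-fluorophenyl member's, the gap is +5.5 kcal/mol before the change and after, no move to the tenth. Across 178 counted pairs of 132 reactions in this class, a gap moves by 0.5 kcal/mol in the median where a barrier moves by 0.5 kcal/mol (sizes alone), and by 1.0 kcal/mol or less in eight pairs of ten; of the 99 pairs whose gap is called at B3LYP-D3(BJ)/def2-SVP, the order is kept at ωB97M-V/def2-TZVP by 79, turned round by none and too close to call for 20; this pair is one of those counted. With a further pair of the class in view, the gap at ωB97M-V/def2-TZVP is estimated as the gap at B3LYP-D3(BJ)/def2-SVP, plus or minus 1.0 kcal/mol in eight cases of ten; the barriers themselves move no further in this class: 0.5 kcal/mol in the median against 0.5 kcal/mol; none of these numbers says how accurate either level is. Worked on this pair: a move of 0.0 kcal/mol, within the 1.0 kcal/mol that eight of ten keep; the 2-fluorophenyl member has the lower barrier at B3LYP-D3(BJ)/def2-SVP and at ωB97M-V/def2-TZVP alike: the order holds.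

How often such an estimate holds was counted on some computed cases of the class; for further cases it may hold less often.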